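What could the forecaster see? It had the two drawn structures, `C=[C:6]([C:4](=O)O)[C:9](O)=[O:1]` and `C=[C:6]=[C:9](O)[O:1][C:4](=O)O`, the list of bonds that change, and the method and medium of the calculation. It had no energy, no length and no geometry of any point on the path.

What do the drawings alone say? C6 is an alkene carbon that carries two carboxyl groups, one through C4 and one through C9. O1 is the carbonyl oxygen on C9. C4-C6 breaks and C4-O1 forms, so the carboxyl carbon moves from carbon to oxygen. C9-C6 rises to a double bond, and C6 then stands between two double bonds. C9-O1 drops to a single bond. The reacting atoms C6, C9, O1 and C4 close a ring of four at the transition state.

How high would the barrier be? The forecaster reasoned that C4 could take up electron density from O1 as the oxygen approaches. It thought that this alone would make the migration possible. The forecaster held that turning C6 into a cumulated carbon should be costly, because the conjugation of both carboxyl groups with the double bond would be lost. The forecaster judged that the product would lie well above the diacid in energy. The forecaster concluded that such a climb through a four-membered arrangement should bring a very high barrier.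

Where on the path would the transition state sit? The forecaster inferred that it should come late and look like the product.

What lengths would go with that? The forecaster expected the new bond to oxygen to be fairly short already. It expected the old bond to carbon to be clearly stretched.

Now the geometry from the calculation. The bond that gives way starts as C4-C6 measuring 1.52 Å at the reactant end of the path, and the bond that replaces it ends as C4-O1 measuring 1.38 Å at the product end of the path. The saddle point between them shows C4-O1 at 1.65 Å and C4-C6 at 2.16 Å at the transition state. It carries a single imaginary frequency of 604i cm-1. In that motion C4-C6 makes up 57% of the stretching of the two forming and breaking bonds in the imaginary mode, and C4-O1 makes up 43% of the stretching of the two forming and breaking bonds in the imaginary mode.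

How far have the bonds changed there? A convention comes in at this point: by bond order is meant the Wiberg bond order in the IAO basis, by charge the IAO charge, at B3LYP-D3(BJ)/def2-SVP. The calculation gives C4-O1 with a bond order of 0.56 at the transition state and C4-C6 with a bond order of 0.30. The other two sides of the ring appear as C9-C6 with a bond order of 1.31 and C9-O1 with a bond order of 1.28. Counted as progress, the two forming and breaking bonds have made 63% of their change in bond order on average. As for the course of the path, along the path the bonds change in one stage.

What happens to the charges? The migrating carbon goes from C4 with a charge of 0.51 e at the reactant end of the path to C4 with a charge of 0.62 e at the transition state. The carbon that it leaves goes from C6 with a charge of -0.13 e at the reactant end of the path to C6 with a charge of -0.31 e at the transition state.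

What does the step cost? For the energies one convention holds: unless something else is named, an energy here is an electronic energy at ωB97M-V/def2-TZVP on geometries from B3LYP-D3(BJ)/def2-SVP in the gas phase, and a barrier is counted from the minimum at the reactant end of the path. The calculation gives a barrier of 82.1 kcal/mol in electronic energy above the minimum at the reactant end of the path at ωB97M-V/def2-TZVP//B3LYP-D3(BJ)/def2-SVP in the gas phase. For the whole step it gives a reaction energy of 49.5 kcal/mol in electronic energy between the minima at the two ends of the path at ωB97M-V/def2-TZVP//B3LYP-D3(BJ)/def2-SVP in the gas phase.

Then the verdicts, guess by guess. On the energy: the blind forecast of 60.0 kcal/mol for the barrier in electronic energy above the minimum at the reactant end of the path at ωB97M-V/def2-TZVP//B3LYP-D3(BJ)/def2-SVP in the gas phase came out 22.1 kcal/mol too low. On the place of the saddle point: the blind forecast that the transition state would be late holds: the transition state is late. On the bond to oxygen: the blind forecast of 1.85 Å for C4-O1 at the transition state came out 0.20 Å too long. On the bond to carbon: the forecast of 2.05 Å for C4-C6 came out 0.11 Å too short, which counts as a hit.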